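`COC(=O)C[C:3](=[CH2:1])[CH2:2][O:7][S@@:9](C)=O`

The bonds in this step change inside a ring of five atoms, S9, O7, C2, C3 and C1, and the reaction as drawn is `COC(=O)C[C:3](=[CH2:1])[CH2:2][O:7][S@@:9](C)=O>>COC(=O)C[C:3]([CH2:1][S@:9](C)(=O)=[O:7])=[CH2:2]`.

Start on the left. The methylene carbon C2 carries O7, and O7 carries the sulfur S9, which also holds a methyl group and a second oxygen. C3 is joined to C2 and is double-bonded to the methylene end C1. The arm with the ester group hangs on C3 and stands outside the ring.

Now read across to the right. C1-S9 forms and C2-O7 breaks, while S9 stays joined to O7. In the same step C3-C2 rises to a double bond, C1-C3 drops to a single bond and O7-S9 gains double-bond character. As drawn, from left to right, this step is a [2,3] rearrangement of an allyl sulfinate to an allyl sulfone.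

When a colleague quotes me a barrier for this shift, I have a few plain questions. How high is it? Where does the count start? How far does the figure move when the same structures are handed to another level of theory?

What follows is electronic energy at ωB97M-V/def2-TZVP on geometries from B3LYP-D3(BJ)/def2-SVP in the gas phase wherever nothing else is named, with each barrier counted from the reactant at its lowest located minimum. For the climb to the saddle point, the calculation gives a 39.6 kcal/mol barrier in electronic energy above the reactant at its lowest located minimum at ωB97M-V/def2-TZVP//B3LYP-D3(BJ)/def2-SVP in the gas phase.

The path also has a starting point of its own, and that is a separate zero. Counting from there yields a 36.1 kcal/mol barrier in electronic energy above the minimum at the reactant end of the path at ωB97M-V/def2-TZVP//B3LYP-D3(BJ)/def2-SVP in the gas phase.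

Now hold the structures fixed and change the level. One set of structures, the saddle point and the minima on both sides as optimised at B3LYP-D3(BJ)/def2-SVP, gives a barrier in electronic energy above the reactant at its lowest located minimum in the gas phase of 38.0 kcal/mol at B3LYP-D3(BJ)/def2-SVP, 37.3 kcal/mol at B3LYP/6-31G(d), 45.0 kcal/mol at M06-2X/6-311+G(d,p), 33.2 kcal/mol at PBE0-D3(BJ)/def2-TZVP and 39.6 kcal/mol at ωB97M-V/def2-TZVP.

Each of these can be set against the level that built the structures, and three comparisons are worth reading one at a time. In the first, going from B3LYP-D3(BJ)/def2-SVP to B3LYP/6-31G(d)//B3LYP-D3(BJ)/def2-SVP, in electronic energy in the gas phase, moves the barrier, counted from the reactant at its lowest located minimum, by 0.7 kcal/mol, which counts as about the same. In the second, going from B3LYP-D3(BJ)/def2-SVP to M06-2X/6-311+G(d,p)//B3LYP-D3(BJ)/def2-SVP, in electronic energy in the gas phase, raises the barrier, counted from the reactant at its lowest located minimum, by 7.0 kcal/mol. In the third, going from B3LYP-D3(BJ)/def2-SVP to PBE0-D3(BJ)/def2-TZVP//B3LYP-D3(BJ)/def2-SVP, in electronic energy in the gas phase, lowers the barrier, counted from the reactant at its lowest located minimum, by 4.8 kcal/mol.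

That leaves the destination, the sulfone `C=C(CC(=O)OC)CS(C)(=O)=O`. One calculation has a reaction energy of 0.8 kcal/mol in electronic energy between the minima at the two ends of the path at B3LYP-D3(BJ)/def2-SVP in the gas phase. Another has a reaction energy of -12.9 kcal/mol in electronic energy between the minima at the two ends of the path at ωB97M-V/def2-TZVP//B3LYP-D3(BJ)/def2-SVP in the gas phase.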